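`c1c(C2CC2)[cH:1][cH:7][cH:9][c:10]1[O:5][CH2:2][CH:3]=[CH2:8]>>C1=C(C2CC2)[CH:1]=[CH:7][C@H:9]([CH2:8][CH:3]=[CH2:2])[C:10]1=[O:5]`

`Fc1cccc(-c2c[c:10]([O:5][CH2:2][CH:3]=[CH2:8])[cH:9][cH:7][cH:1]2)c1>>Fc1cccc(C2=C[C:10](=[O:5])[C@H:9]([CH2:8][CH:3]=[CH2:2])[CH:7]=[CH:1]2)c1`

One class holds both reactions shown: taken from left to right as drawn, either one is a Claisen-type [3,3]-sigmatropic rearrangement of an allyl vinyl or allyl aryl ether, sulfide or amine.

The cyclopropyl member and the 3-fluorophenyl member differ at a single ring carbon, which carries a cyclopropyl group in the one and a 3-fluorophenyl group in the other. On the left-hand side of each reaction stands an allyl aryl ether: O5 links ring carbon C10 to C2 of the allyl chain, and the double bond of that chain lies between C3 and the terminal methylene carbon C8. On the right-hand side stands a cyclohexadienone: O5 is the carbonyl oxygen on C10, and ring carbon C9 bears the allyl chain through C8. In both reactions the right-hand side has the C9-C8 bond, which is absent on the left-hand side, and O5-C2 is gone. C10-O5 rises to a double bond, C2-C3 rises to a double bond, and C7-C1 rises to a double bond. C3-C8 drops to a single bond, C9-C10 drops to a single bond, and C9-C7 drops to a single bond.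

The carbon bearing the changed group is unlabelled. On both sides it is bonded to C1 and to an unlabelled ring carbon that is itself bonded to C10. On the right-hand side its bond to that unlabelled neighbour is double and its bond to C1 is single. The group therefore stands next to C1, on a ring carbon two ring bonds from C10 and three from C9.

What is compared throughout is the electronic reaction energy in the gas phase; lower means further towards the negative; at 1.0 kcal/mol or less apart, two reaction energies are too close to call; structures are not part of the comparison: reactants and products are those optimised at B3LYP-D3(BJ)/def2-SVP for both levels; one definition serves both members: right-hand side less left-hand side, taken between the reactant and the product, each at its lowest located minimum.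

At B3LYP-D3(BJ)/def2-SVP the cyclopropyl member shows a reaction energy of 9.2 kcal/mol, the 3-fluorophenyl member one of 10.7 kcal/mol; the cyclopropyl member's reaction energy is the lower of the two, by 1.5 kcal/mol.

At ωB97M-V/def2-TZVP the reaction energy of the cyclopropyl member is 7.9 kcal/mol and that of the 3-fluorophenyl member 9.4 kcal/mol: a difference of 1.5 kcal/mol, and the cyclopropyl member lies lower.

The difference, the 3-fluorophenyl member's reaction energy less the cyclopropyl member's, is what a formal exchange would cost or give: the 3-fluorophenyl member's reaction forwards together with the cyclopropyl member's backwards.

The shifts from B3LYP-D3(BJ)/def2-SVP to ωB97M-V/def2-TZVP are -1.3 kcal/mol (the cyclopropyl member) and -1.3 kcal/mol (the 3-fluorophenyl member); the difference is +1.5 kcal/mol both times: unchanged to the tenth.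

The count for this class covers 1,459 pairs built from 1,490 reactions: the median sizes are 1.1 kcal/mol for the shift of a reaction energy and 0.7 kcal/mol for the change of a difference; in eight pairs out of ten the change stays at 1.5 kcal/mol or less; for the 1,071 pairs that can be ranked at B3LYP-D3(BJ)/def2-SVP, the ranking at ωB97M-V/def2-TZVP is the same in 929, reversed in 1 and too close to call in 141; this pair was itself counted.

Looking ahead to the next pair of this class, no correction is applied: the difference at B3LYP-D3(BJ)/def2-SVP is taken over at ωB97M-V/def2-TZVP, and eight times out of ten that misses by 1.5 kcal/mol or less; the lower member stays the lower in 929 of 1,071 pairs that can be ranked; one reaction energy alone shifts by 1.1 kcal/mol in the median, more than the 0.7 kcal/mol of a difference but short of double; what is measured is the change of level, not the error of either level.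

In this pair the difference is the same to the tenth at both settings, within the rule's 1.5 kcal/mol; the ranking is the same both times: the cyclopropyl member lies lower at B3LYP-D3(BJ)/def2-SVP and at ωB97M-V/def2-TZVP.

How often such an estimate holds was counted on some computed cases of the class; for further cases it may hold less often.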